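`C[C@@H:2]1[C:5](=O)[C@H:9](C)[CH2:8]1`

A carbonyl group sits on C5 and a methyl group on each of its ring neighbours, C2 and C9, in the reaction `C[C@@H:2]1[C:5](=O)[C@H:9](C)[CH2:8]1>>C[CH:9]=[CH2:8].C[CH:2]=[C:5]=O`. Sorted by what happens to the bonds, this step stands with steps that start from one molecule, from two public data sets, recomputed at one level, in which likewise two carbon-carbon bonds break and two carbon-carbon single bonds become double bonds. Of a structure only the changing bonds, and which of them have an atom in common, decide on membership; 10 non-hydrogen atoms is the largest member's size. The reactant, `C[C@@H:9]1[CH2:8][C@H:2](C)[C:5]1=O`, is a cyclobutanone: its four-membered ring consists of the ketone carbon C5, the methylene carbon C8 and the two methyl-bearing carbons C2 and C9, each of which is bonded to both C5 and C8. C2 and C9 each carry one hydrogen besides the methyl group and are stereocentres as drawn, while C8 carries two hydrogens. The oxygen on C5 is the only heteroatom in the molecule. Two ring bonds that share no atom are involved in the cleavage: C9-C5 breaks and C2-C8 breaks, in the same step. At the saddle point the reacting atoms C2, C5, C9 and C8 form a ring of four atoms. C9-C8 rises to a double bond in propene, `[CH2:8]=[CH:9]C`, where C9 bears the methyl group and C8 is the methylene end. C2-C5 rises to a double bond in methylketene, `C[CH:2]=[C:5]=O`, where C2 bears the methyl group and C5 bears a double bond to each of its two neighbours. In this class one molecule passes through the saddle point; level, geometries and harmonic frequencies: B3LYP-D3(BJ)/def2-SVP, gas phase; both barriers count from the minimum at the reactant end of the path. A barrier with zero-point energy is the electronic barrier plus the change in the energy that vibrations retain at absolute zero. This step's barrier goes from 50.1 kcal/mol in electronic energy to 47.4 kcal/mol with zero-point energy: by -2.7 kcal/mol. Four in five of 63 counted steps of the class show a correction from -4.4 kcal/mol to -2.0 kcal/mol, median -3.1 kcal/mol; this step's correction lies inside that range. Taking 3.1 kcal/mol off the electronic barrier of each of these steps gave the one with zero-point energy to within 1.3 kcal/mol in at least four cases in five: the margin to keep. On this step the rule predicts 47.0 kcal/mol, the calculation finds 47.4 kcal/mol, 0.4 kcal/mol away, inside the margin.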